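Notes to self: the forecaster saw the structures, the bonds that change, the level, the medium and what was asked. It saw no number of the calculation. The step as drawn is `C[S@@:5](=O)CC#N.Clc1ccc([C:8](=[O:3])[O:4][OH:2])cc1>>C[S@@:5](=O)(CC#N)=[O:2].Clc1ccc([C:8]([OH:3])=[O:4])cc1`. As drawn, from left to right, this step is an oxidation of a sulfoxide to a sulfone by a peracid. Partner A is `C[S@@:5](=O)CC#N`, which bears S5, and partner B is `[O:3]=[C:8]([O:4][OH:2])c1ccc(Cl)cc1`, which bears O2, O3, O4, H2 and C8.

Reading the drawing: S5 carries a methyl group, a cyanomethyl group and one oxygen. In partner B, C8 carries O3 as its carbonyl oxygen and O4 as the inner peroxide oxygen, and the outer peroxide oxygen O2 carries H2. S5-O2 forms and O2-O4 breaks. O2-H2 breaks and H2-O3 forms. As drawn, O4-C8 rises to a double bond and C8-O3 drops to a single bond.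

The forecaster reasoned that a sulfur already bearing oxygen would be a considerably weaker nucleophile than a sulfide sulfur. It thought the cyanomethyl group would make S5 still less willing to donate. The forecaster argued that the chloro substituent would make partner B a somewhat better electrophile. It concluded that the barrier should exceed that of a simple sulfide oxidation. The forecaster reasoned that a weak nucleophile would have to approach O2 closely to reach the saddle point. It expected H2 to stay closer to O2, with H2-O3 still stretched. The forecaster expected O2-O4 to be partly broken, and it concluded that the transition state would be central.

Now the calculation. Unless something else is named, an energy here is an electronic energy at ωB97X-D/def2-TZVP on geometries from B3LYP-D3(BJ)/def2-SVP in the gas phase, and a barrier is counted from the separated molecules. For the whole step it has a reaction energy of -70.9 kcal/mol in electronic energy between the separate, relaxed molecules of the two sides at ωB97X-D/def2-TZVP//B3LYP-D3(BJ)/def2-SVP in the gas phase. How high is the pass? One figure is an 8.4 kcal/mol barrier in electronic energy above the separated molecules at B3LYP-D3(BJ)/def2-SVP in the gas phase. Then comes an 18.8 kcal/mol barrier in electronic energy above the separated molecules at ωB97X-D/def2-TZVP//B3LYP-D3(BJ)/def2-SVP in the gas phase. The blind forecast of 21.0 kcal/mol for the barrier in electronic energy above the separated molecules at ωB97X-D/def2-TZVP//B3LYP-D3(BJ)/def2-SVP in the gas phase lies 2.2 kcal/mol over the calculated value.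

On to the geometry of the pass. The optimised structure has an S5-O2 distance of 2.06 Å at the transition state, and the forecast of 1.95 Å for S5-O2 is 0.11 Å shorter than the calculated value and counts as a hit. For the proton's new partner it has an H2-O3 distance of 1.60 Å, and the forecast of 1.50 Å for H2-O3 is 0.10 Å shorter than the calculated value and counts as a hit. The bond from O2 to the proton starts with an O2-H2 distance of 0.99 Å at the reactant end of the path and then shows an O2-H2 distance of 1.02 Å at the transition state. The peroxide link starts with an O2-O4 distance of 1.43 Å at the reactant end of the path and then shows an O2-O4 distance of 1.82 Å at the transition state.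

What does it cost to reach that shape? The electronic distortion energy of partner B at B3LYP-D3(BJ)/def2-SVP in the gas phase, 26.0 kcal/mol, is larger than that of partner A, 2.4 kcal/mol. The distorted partners then meet with an electronic interaction energy of -20.1 kcal/mol between the two distorted partners at the transition state at B3LYP-D3(BJ)/def2-SVP in the gas phase. For the frontier orbitals, the gap from the HOMO of partner B to the LUMO of partner A at B3LYP-D3(BJ)/def2-SVP, 6.5 eV, is larger than the gap from the HOMO of partner A to the LUMO of partner B at B3LYP-D3(BJ)/def2-SVP, 4.8 eV.

Bond orders are Wiberg bond orders in the IAO basis and charges are IAO charges, at B3LYP-D3(BJ)/def2-SVP. Across the pair, partner A has given up 0.44 e of charge at the transition state, and partner B has taken up 0.44 e of charge at the transition state. On the sulfur, the path goes from a charge of 1.07 e on S5 at the reactant end of the path to a charge of 1.33 e on S5 at the transition state. On O4, it goes from a charge of -0.16 e on O4 at the reactant end of the path to a charge of -0.34 e on O4 at the transition state.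

The bonds themselves: the transition state has S5-O2 with a bond order of 0.38 and H2-O3 with a bond order of 0.17. For the two bonds that break, the bond order of O2-O4 at the transition state, 0.49, is smaller than that of O2-H2, 0.69. How far has each one come? O2-O4 stands at 50% of its change in bond order at the transition state, and S5-O2 stands at 34% of its change in bond order. H2-O3 stands at 14% of its change in bond order, and O2-H2 stands at 11% of its change in bond order. The four forming and breaking bonds have made 27% of their change in bond order on average. The blind forecast that the transition state would be central does not hold: the transition state is early.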